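Before any calculation, the forecaster could see the drawn structures and the bonds that change, and could see no energy, no length and no charge. A synthetic chemist starts from the same drawing: `FC(F)(F)/[CH:6]=[CH:5]/[CH:2]=[O:4].C1CC[C:3](=[CH2:1])C1>>FC(F)(F)[C@H:6]1[CH:5]=[CH:2][O:4][CH2:1][C:3]12CCCC2`.

The step drawn here, read from left to right, is a hetero-Diels-Alder reaction of a heterodiene with an alkene.

Reading the drawing, partner A is `[O:4]=[CH:2]/[CH:5]=[CH:6]/C(F)(F)F`, which bears C2, O4, C5 and C6, and partner B is `[CH2:1]=[C:3]1CCCC1`, which bears C1 and C3. The trifluoromethyl group stands on C6, the carbonyl oxygen is O4, C1 is the bare methylene end, and C3 is a carbon of the five-membered ring. Two bonds form, C6-C3 and O4-C1. C5-C2 rises to a double bond, while C6-C5, C2-O4 and C3-C1 each drop to a single bond. The product has a six-membered ring with one oxygen in it, and that ring shares one carbon with the five-membered ring.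

The forecaster reasoned that the trifluoromethyl group and the carbonyl oxygen would drain electron density from partner A, and that partner B would supply it through the two alkyl substituents on C3. The forecaster thought that C1 should be the most nucleophilic carbon and C6 the most electrophilic end. As drawn, C1 pairs with O4 and C6 pairs with C3. The forecaster judged that pairing a mismatch. That mismatch should raise the barrier above that of a well-matched case. The trifluoromethyl group meeting the substituted C3 should raise it further and should hold back C6-C3. The O4-C1 contact should meet less obstruction, since a small oxygen would join an open methylene. The forecaster expected O4-C1 to be somewhat shorter than C6-C3 at the transition state. Both distances should stay well above their final values, and the transition state should sit near the middle of the path.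

Now to the calculation, beginning with the separate molecules. They offer the HOMO of partner B at -6.6 eV at B3LYP-D3(BJ)/def2-SVP and the LUMO of partner A at -2.8 eV at B3LYP-D3(BJ)/def2-SVP. Between the two possible pairings of orbitals, the gap from the HOMO of partner A to the LUMO of partner B at B3LYP-D3(BJ)/def2-SVP, 8.0 eV, is larger than the gap from the HOMO of partner B to the LUMO of partner A at B3LYP-D3(BJ)/def2-SVP, 3.8 eV.

For the energies, the setting, unless another is named: electronic energy, ωB97X-D/def2-TZVP//B3LYP-D3(BJ)/def2-SVP, the gas phase, with a barrier measured from the separated molecules. The climb to the transition state comes out as a 32.6 kcal/mol barrier at ωB97X-D/def2-TZVP//B3LYP-D3(BJ)/def2-SVP in the gas phase, in electronic energy, above the separated molecules. The blind forecast of 26.0 kcal/mol for the barrier in electronic energy above the separated molecules at ωB97X-D/def2-TZVP//B3LYP-D3(BJ)/def2-SVP in the gas phase turned out 6.6 kcal/mol too low. The balance of the step as a whole is a -31.1 kcal/mol reaction energy at ωB97X-D/def2-TZVP//B3LYP-D3(BJ)/def2-SVP in the gas phase, in electronic energy, between the separate, relaxed molecules of the two sides.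

The path runs in one stage. At its saddle point, the new carbon-carbon contact comes in with a C6-C3 distance of 2.21 Å at the transition state. The forecast of 2.32 Å for C6-C3 turned out 0.11 Å too long, which counts as a hit. The finished bond has a C6-C3 distance of 1.55 Å at the product end of the path. The contact on the oxygen side shows an O4-C1 distance of 2.03 Å at the transition state. The forecast of 2.18 Å for O4-C1 turned out 0.15 Å too long, which counts as a hit. The finished ring has an O4-C1 distance of 1.42 Å at the product end of the path.

A chemist next asks where the electrons have gone and how far the bonds have come. Here by bond order is meant the Wiberg bond order in the IAO basis, by charge the IAO charge, at B3LYP-D3(BJ)/def2-SVP. Partner B has given up 0.21 e of charge at the transition state, and partner A has taken up 0.21 e of charge at the transition state. The methylene end C1 carries a charge of -0.32 e on C1 at the reactant end of the path and then a charge of -0.14 e on C1 at the transition state. The oxygen O4 carries a charge of -0.37 e on O4 at the reactant end of the path and then a charge of -0.40 e on O4 at the transition state.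

Within partner A, the saddle point shows a C5-C2 bond order of 1.37 and a C6-C5 bond order of 1.41. The carbonyl end has a C2-O4 bond order of 1.50, and the double bond of partner B has a C3-C1 bond order of 1.42. For the two new bonds, the bond order of C6-C3 at the transition state, 0.40, and that of O4-C1, 0.37, are about the same. C6-C3 stands at 41% of its change in bond order at the transition state, and O4-C1 stands at 39% of its change in bond order. The two forming bonds have made 40% of their change in bond order on average. The blind forecast that the transition state would be central holds: this is a central transition state.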